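Question: for the step `COC(=O)c1cc[n:3][c:4]([N:6]=[N+:8]=[N-:9])c1>>COC(=O)c1cc[n:3]2[c:4](c1)[n:6][n:8][n:9]2`, where on the path does the transition state lie, how high is the barrier, and how many stages does the path have?

As drawn, from left to right, this step is an azide-tetrazole ring closure.

Answer. The reactant end of the path holds `COC(=O)c1cc[n:3][c:4]([N:6]=[N+:8]=[N-:9])c1`. Its ring has six atoms, one of them a nitrogen, and it carries two substituents. The ring nitrogen is N3, and its neighbour C4 carries the azide chain. The ester group stands on a ring carbon that is separated from C4 by one further ring carbon. In the chain, C4 is bonded to N6, N6 to N8 and N8 to N9, so N9 is the terminal atom of three nitrogens in a row. As drawn, N8 has a formal positive charge and N9 a formal negative charge, while N3 has none. N3 and N9 share no bond in this structure.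

The other end of the path holds `COC(=O)c1cc[n:3]2[n:9][n:8][n:6][c:4]2c1`. This structure has a five-membered ring fused to the six-membered one. The new ring runs through N3, C4, N6, N8 and N9, and the atoms N3 and C4 are common to both rings. As drawn, the structure carries no formal charges.

Comparing the two drawings, one bond forms: N3-N9, which closes the new ring. No bond breaks, and the two structures have the same atoms. The bond orders are of Wiberg's kind, in the IAO basis and the charges are IAO charges. In those terms two further bonds take part: C4-N6 and N8-N9 change their computed bond orders.

Three things are open. Where, in the stretch of the path in which the bonds change, does the transition state come? How high does it stand over the reactant end? And does the path run straight through, or does it pause on the way?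

For the energies along the way, the level is B3LYP-D3(BJ)/def2-SVP in the gas phase and the energies are given in electronic energy, unless something else is named; a barrier is counted from the minimum at the reactant end of the path.

The distance to watch is the one between N3 and N9, the two atoms that the new bond joins. Begin near the start of the stretch. 2% into the stretch of the path in which the bonds change, the electronic energy at B3LYP-D3(BJ)/def2-SVP in the gas phase stands at 14.4 kcal/mol above the minimum at the reactant end of the path; N3-N9 is 2.44 Å long (bond order 0.09).

Look next at the top of the climb. The transition state comes at 47% of the stretch of the path in which the bonds change. Judged by how far the bond changes have come, the transition state is early. The calculation places the top at a barrier of 20.8 kcal/mol in electronic energy above the minimum at the reactant end of the path at B3LYP-D3(BJ)/def2-SVP in the gas phase. Beside it stands a barrier of 20.3 kcal/mol in electronic energy above the minimum at the reactant end of the path at ωB97M-V/def2-TZVP//B3LYP-D3(BJ)/def2-SVP in the gas phase.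

How many stages does the path have? The path runs in one stage.

And where does the new bond reach the middle of its change? N3-N9 reaches half of its change at 60% of the stretch of the path in which the bonds change.

Now look beyond the top of the climb, at the same pair of atoms. 74% into the stretch of the path in which the bonds change, the electronic energy at B3LYP-D3(BJ)/def2-SVP in the gas phase stands at 16.3 kcal/mol above the minimum at the reactant end of the path; N3-N9 is 1.69 Å long (bond order 0.80).

The point at 74% of that stretch is not the path's end: its energy stands 15.7 kcal/mol above the minimum at the product end of the path. The step has a 0.6 kcal/mol reaction energy in electronic energy between the minima at the two ends of the path at B3LYP-D3(BJ)/def2-SVP in the gas phase. This step's reaction energy is better taken from ωB97M-V/def2-TZVP, which on the same geometries gives -4.9 kcal/mol. In electronic energy the step is therefore downhill, not uphill.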